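Question: for the hydrogen shift `C/[C:8](O)=[N:7]/[CH:9]=O>>C[C@H:8](O)[N:7]=[C:9]=O`, what would a reader of the bare structures forecast for the barrier, for the two bonds to H9 at the transition state and for the position of that transition state, and what does the calculation give?

The forecaster thought of a four-membered arrangement on seeing the structures. It reasoned that H9 would have to be shared between two carbon atoms kept close together by the one nitrogen atom between them, with acute angles at the transition state. The forecaster judged transfers of this kind to be intrinsically costly. It reasoned that the moving hydrogen would formally be a hydride going from one electrophilic carbon to another, so that charge complementarity should offer no real support. The forecaster thought that the lone pair of the hydroxyl group could feed the imine carbon. It thought likewise that the nitrogen lone pair could begin to build the cumulated group. In the forecaster's view these two effects would only soften the cost. The barrier was therefore expected to lie in the range that the forecaster thought typical of four-centred hydrogen migrations. The forecaster assumed that the two sides should lie close in energy, so it expected the hydrogen to be shared about evenly. The forecaster pictured the breaking bond as slightly shorter than the forming one, and it expected a central transition state.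

Now the structures as drawn. In the reactant `C/[C:8](O)=[N:7]/[CH:9]=O` the hydrogen H9 sits on the formyl carbon C9, and C8 carries a methyl group and a hydroxyl group and is doubly bonded to N7. In the product `C[C@H:8](O)[N:7]=[C:9]=O` the hydrogen sits on C8, which has four single bonds, and C9 stands between N7 and its oxygen with a double bond to each. Thus C9-H9 breaks and C8-H9 forms. C8-N7 drops to a single bond. N7-C9 rises to a double bond. The reacting atoms C9, N7, C8 and H9 make up a ring of four atoms at the transition state.

The geometry comes next, and the saddle point shows C9-H9 at 1.35 Å and C8-H9 at 1.61 Å at the transition state. On the words used for the bonding, by bond order is meant the Wiberg bond order in the IAO basis, by charge the IAO charge, at B3LYP-D3(BJ)/def2-SVP on the data set's geometries. The calculation gives a C9-H9 bond order of 0.49 at the transition state and a C8-H9 bond order of 0.29. For the two bonds of the nitrogen atom it gives a C8-N7 bond order of 1.09 and an N7-C9 bond order of 1.47. On how far each bond to hydrogen has changed: C9-H9 stands at 46% of its change in bond order, and C8-H9 stands at 31% of its change in bond order. As a mean, on average the two forming and breaking bonds stand at 38% of their change in bond order. The charges answer the question about the hydride character: the calculation gives H9 with a charge of -0.04 e, beside C8 with a charge of 0.46 e and C9 with a charge of 0.41 e.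

The question of height remains. A convention for the energies: unless something else is named, an energy here is an electronic energy at B3LYP-D3/TZVP in the gas phase, and a barrier is counted from the reactant as the data set optimised it on its own. The RGD1 data set gives the energies, at B3LYP-D3/TZVP; ours, on the set's geometries, are the bond orders and charges, at B3LYP-D3(BJ)/def2-SVP; the set assigned the saddle point to this reaction with a trained classifier, and it reports no path followed from it at a DFT level. The data set lists this step in the opposite direction: the side told here as the reactant is the one that it lists as the product, and the barrier told here is counted from the data set's own energies of the saddle point and of that side. The calculation gives a barrier in electronic energy at B3LYP-D3/TZVP in the gas phase (above the reactant as the data set optimised it on its own) that comes to 58.6 kcal/mol. Between the two sides it gives a -6.3 kcal/mol reaction energy in electronic energy at B3LYP-D3/TZVP in the gas phase (between the molecules of the two sides, each as the data set optimised it on its own). At this level the calculation thus puts the two sides further apart in energy than the forecaster assumed. For the way back it gives a reverse barrier of 65.0 kcal/mol in electronic energy at B3LYP-D3/TZVP in the gas phase (above the product as the data set optimised it on its own).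

The verdicts, item by item. On the barrier: the blind forecast of 65.0 kcal/mol for the barrier in electronic energy at B3LYP-D3/TZVP in the gas phase (above the reactant as the data set optimised it on its own) lies 6.4 kcal/mol over the calculated value. On the breaking bond: the blind forecast of 1.38 Å for C9-H9 at the transition state is 0.03 Å longer than the calculated value and counts as a hit. On the forming bond: the forecast of 1.44 Å for C8-H9 is 0.17 Å shorter than the calculated value. On the position of the transition state: the blind forecast that the transition state would be central does not hold: the transition state is early.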